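The reactant `COC[C@H:8]1[CH:1]=[CH:7][CH2:4][N:5]=[N:2]1` is a six-membered ring with a nitrogen-nitrogen double bond between N5 and N2. C8 bears the methoxymethyl group and is bonded to N2, while C4 is a methylene carbon bonded to N5. C1 and C7 carry the ring's carbon-carbon double bond. C8-N2 and C4-N5 break, and N5-N2 becomes the triple bond of dinitrogen. C8-C1 and C7-C4 rise to double bonds, and C1-C7 drops to a single bond, leaving the diene `C=C/C=C\COC`.

The forecaster reasoned that the triple bond of dinitrogen would outweigh the two carbon-nitrogen single bonds given up, and that the new conjugated diene should add to the driving force. The forecaster reasoned that the barrier should be kept down because dinitrogen would already be partly formed at the transition state. It judged that the methoxymethyl group would neither stabilise nor destabilise that transition state appreciably.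

What follows is electronic energy at ωB97M-V/def2-TZVP on geometries from B3LYP-D3(BJ)/def2-SVP in the gas phase wherever nothing else is named, with each barrier counted from the reactant at its lowest located minimum. For the saddle point that expels dinitrogen, the calculation places a barrier of 19.5 kcal/mol in electronic energy above the reactant at its lowest located minimum at ωB97M-V/def2-TZVP//B3LYP-D3(BJ)/def2-SVP in the gas phase. On the height of this climb, the blind forecast of 27.0 kcal/mol for the barrier in electronic energy above the reactant at its lowest located minimum at ωB97M-V/def2-TZVP//B3LYP-D3(BJ)/def2-SVP in the gas phase came out 7.5 kcal/mol too high.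

Zero-point energy is the vibrational energy that a molecule keeps even at absolute zero. With that term included, the calculation arrives at a barrier of 17.6 kcal/mol in electronic energy with zero-point energy above the reactant at its lowest located minimum at ωB97M-V/def2-TZVP//B3LYP-D3(BJ)/def2-SVP in the gas phase. Enthalpy is the next kind, and it comes as a barrier of 18.0 kcal/mol in enthalpy above the reactant at its lowest located minimum at ωB97M-V/def2-TZVP//B3LYP-D3(BJ)/def2-SVP in the gas phase. For the free energy, the computed value is a barrier of 17.1 kcal/mol in free energy (harmonic, 1 atm) above the reactant at its lowest located minimum at ωB97M-V/def2-TZVP//B3LYP-D3(BJ)/def2-SVP in the gas phase. With the low modes treated apart, the figure is a barrier of 17.3 kcal/mol in free energy (low modes after Grimme, 1 atm) above the reactant at its lowest located minimum at ωB97M-V/def2-TZVP//B3LYP-D3(BJ)/def2-SVP in the gas phase. The other standard state gives a barrier of 17.1 kcal/mol in free energy (harmonic, 1 M) above the reactant at its lowest located minimum at ωB97M-V/def2-TZVP//B3LYP-D3(BJ)/def2-SVP in the gas phase and, for the low-mode treatment, a barrier of 17.3 kcal/mol in free energy (low modes after Grimme, 1 M) above the reactant at its lowest located minimum at ωB97M-V/def2-TZVP//B3LYP-D3(BJ)/def2-SVP in the gas phase.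

The count can also start at a second point on the reactant side, and from there the climb comes to a barrier of 16.9 kcal/mol in electronic energy above the minimum at the reactant end of the path at ωB97M-V/def2-TZVP//B3LYP-D3(BJ)/def2-SVP in the gas phase.

For the whole step, from the ring to the diene and dinitrogen, the calculation yields a reaction energy of -34.9 kcal/mol in electronic energy between the separate, relaxed molecules of the two sides at ωB97M-V/def2-TZVP//B3LYP-D3(BJ)/def2-SVP in the gas phase. The blind forecast of -45.0 kcal/mol for the reaction energy in electronic energy between the separate, relaxed molecules of the two sides at ωB97M-V/def2-TZVP//B3LYP-D3(BJ)/def2-SVP in the gas phase came out 10.1 kcal/mol too low.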